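`[CH3:6][OH:5].c1coc([C:8](C2CC2)=[O:2])c1`

H6-C8 and H5-O2 have to be made, H6-C6 and O5-H5 have to be broken, in this reaction: `[CH3:6][OH:5].c1coc([C:8](C2CC2)=[O:2])c1>>[CH2:6]=[O:5].c1coc([C@H:8](C2CC2)[OH:2])c1`. As drawn, from left to right, this step is an uncatalysed transfer of two hydrogens from an alcohol to a carbonyl group.

The alcohol is methanol, `[CH3:6][OH:5]`. Its carbon C6 carries three hydrogens, and H6 is the one of them that moves. Its oxygen O5 is singly bonded to C6 and carries H5. The carbonyl partner is the ketone `[O:2]=[C:8](c1ccco1)C1CC1`. Its carbonyl carbon C8 is double-bonded to O2 and carries no hydrogen. The other two substituents on C8 are a furan ring, joined through the ring carbon next to the ring oxygen, and a cyclopropyl group, a three-membered carbon ring joined through one of its carbons. All the species are neutral, with no formal charge on any atom, and two molecules on the left give two molecules on the right.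

The hydrogen on carbon passes to carbon: H6 leaves C6 and ends on C8. The hydrogen on oxygen passes to oxygen: H5 leaves O5 and ends on O2. C6-O5 rises to a double bond. C8-O2 drops to a single bond. The furan ring and the cyclopropyl group keep all their bonds as drawn.

On the right, `[CH2:6]=[O:5]` is formaldehyde, with two hydrogens left on C6. The other product, `[OH:2][C@H:8](c1ccco1)C1CC1`, is a secondary alcohol: C8 now bears the former H6 and a hydroxyl oxygen O2, and it is a stereocentre, drawn as a single enantiomer.

On geometries from B3LYP-D3(BJ)/def2-SVP throughout: electronic energies in the gas phase, with barriers from the separated molecules. 31.6 kcal/mol at B3LYP/def2-SVP, 26.4 kcal/mol at B3LYP-D3(BJ)/def2-SVP: this step's barrier moves by -5.2 kcal/mol between the two. The 75 steps of its class computed alike show -5.2 kcal/mol in the median for that change, eight of ten between -6.8 kcal/mol and -4.2 kcal/mol: this step lies inside that span. The barrier at B3LYP/def2-SVP with the class's median added came within 1.6 kcal/mol of the barrier at B3LYP-D3(BJ)/def2-SVP in eight of ten or more of these steps: allow for as much on a next step of the class. On this step itself 31.6 kcal/mol with the median added gives 26.4 kcal/mol, 0.0 kcal/mol from the 26.4 kcal/mol at B3LYP-D3(BJ)/def2-SVP: within that allowance; with nothing added the two barriers lie 5.2 kcal/mol apart; this step is itself among the 75 steps counted. B3LYP-D3(BJ)/def2-SVP puts this step's barrier too low: on the same geometries ωB97M-V/def2-TZVP gives 35.0 kcal/mol.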